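`CC(=O)/[CH:9]=[N+:8](\C)[CH2-:5].CO[CH:3]=[CH2:6]>>CO[C@@H:3]1[C@H:9](C(C)=O)[N:8](C)[CH2:5][CH2:6]1`

`C=C/[CH:9]=[N+:8](\C)[CH2-:5].CO[CH:3]=[CH2:6]>>C=C[C@H:9]1[N:8](C)[CH2:5][CH2:6][C@H:3]1OC`

One class holds both reactions shown: taken from left to right as drawn, either one is a 1,3-dipolar cycloaddition of an azomethine ylide to an alkene.

The alkene is the same on the left-hand side of the acetyl member and of the vinyl member: it has a methoxy group on C3 and an unsubstituted methylene end at C6. The other molecule on each left-hand side is an azomethine ylide with the chain C9, N8, C5. N8 carries a positive formal charge and a double bond to C9, and C5 is a methylene carbon with a negative formal charge. The right-hand side of each member is one neutral molecule, a saturated ring of five atoms: C3, C9, N8, C5 and C6. This ring has two bonds that the left-hand side lacks: C9-C3 forms and C5-C6 forms. The C3-C6 double bond drops to a single bond. N8 has three single bonds on the right-hand side and no formal charge. No bond is gone outright: every pair of atoms bonded on the left-hand side is still bonded on the right-hand side. The one group that is changed stands on C9: an acetyl group in the acetyl member, a vinyl group in the vinyl member. On the left-hand side it sits directly on C9, the carbon doubly bonded to N8. On the right-hand side it sits on the same atom, now a ring carbon bonded to N8 and C3.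

A difference of 1.0 kcal/mol or less is too close to call; above that, the lower reaction energy is the more negative or less positive one; the four numbers rest on the structures optimised at B3LYP-D3(BJ)/def2-SVP; a reaction energy is, for both members, the difference between the separate, relaxed molecules of the two sides, left-hand side subtracted from right-hand side; neither the kind of energy nor the medium changes: each number is an electronic reaction energy in the gas phase.

The acetyl member has a reaction energy of -50.8 kcal/mol at B3LYP-D3(BJ)/def2-SVP, the vinyl member one of -56.1 kcal/mol: a difference of 5.3 kcal/mol, and the vinyl member lies lower.

At B3LYP-D3(BJ)/def2-TZVP the acetyl member shows a reaction energy of -43.4 kcal/mol, the vinyl member one of -49.4 kcal/mol; the two differ by 6.0 kcal/mol, with the vinyl member the lower.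

On paper, the vinyl member's reaction forwards and the acetyl member's backwards add up to an exchange, whose energy is the vinyl member's reaction energy less the acetyl member's.

The acetyl member's reaction energy shifts by +7.4 kcal/mol between B3LYP-D3(BJ)/def2-SVP and B3LYP-D3(BJ)/def2-TZVP; the vinyl member's shifts by +6.7 kcal/mol: the difference goes from -5.3 kcal/mol to -6.0 kcal/mol, a change of 0.7 kcal/mol.

For 381 pairs from 354 reactions of the class, signs aside, the median is 6.7 kcal/mol for a reaction energy's shift and 0.5 kcal/mol for a difference's change, and 1.1 kcal/mol bounds the change in eight pairs out of ten; for the 298 pairs that can be ranked at B3LYP-D3(BJ)/def2-SVP, the ranking at B3LYP-D3(BJ)/def2-TZVP is the same in 260, reversed in none and too close to call in 38; this pair is part of that count.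

If a further pair from the class is to be judged, carry the difference at B3LYP-D3(BJ)/def2-SVP over unchanged; eight times out of ten the difference at B3LYP-D3(BJ)/def2-TZVP lies within 1.1 kcal/mol of that; the lower member stays the lower in 260 of 298 pairs that can be ranked; one reaction energy alone shifts by 6.7 kcal/mol in the median, at least double the 0.5 kcal/mol of a difference; the accuracy of either level is not what these counts test.

Carried over unchanged, this pair's difference would be off by 0.7 kcal/mol, within the 1.1 kcal/mol allowed; the vinyl member stays the lower member, at B3LYP-D3(BJ)/def2-SVP and at B3LYP-D3(BJ)/def2-TZVP.

How often such an estimate holds was counted on some computed cases of the class; for further cases it may hold less often.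

On the same geometries the more reliable ωB97M-V/def2-TZVP gives reaction energies of -57.4 kcal/mol for the acetyl member and -64.8 kcal/mol for the vinyl member.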